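`CC(C)(C)OC(=O)[CH:10]=[CH2:1].FC(F)(F)[C:5](=[O:8])[O:9][OH:6]>>CC(C)(C)OC(=O)[C@@H:10]1[CH2:1][O:6]1.FC(F)(F)[C:5]([OH:8])=[O:9]`

`CC(C)(C)OC(=O)[CH:10]=[CH2:1].C[C:5](=[O:8])[O:9][OH:6]>>CC(C)(C)OC(=O)[C@H:10]1[CH2:1][O:6]1.C[C:5]([OH:8])=[O:9]`

Taken from left to right as drawn, each of the two reactions is an epoxidation of an alkene by a peracid (the Prilezhaev reaction).

The group on C5 is what changes: a trifluoromethyl group in the trifluoromethyl member, a methyl group in the methyl member. Left-hand side of each: the tert-butyl ester of acrylic acid, with its double bond C1-C10 and the ester group on C10, plus a peracid, trifluoroperacetic acid in the trifluoromethyl member and peracetic acid in the methyl member. In the peracid, C5 carries the carbonyl oxygen O8 and the oxygen O9, O9 is joined to O6, and O6 carries H6. Right-hand side of each: an epoxide and a carboxylic acid, trifluoroacetic acid in the trifluoromethyl member and acetic acid in the methyl member. The epoxide is a three-membered ring of C1, C10 and O6.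

The bond changes are the same for both members. C1-O6, C10-O6 and H6-O8 are new bonds on the right-hand side. O6-H6 and O6-O9 are gone from it. C1-C10 drops to a single bond. In the acid, O9-C5 rises to a double bond and C5-O8 drops to a single bond, so O8 is now the hydroxyl oxygen. The changed group sits on C5 on both sides, and C5 is itself an atom whose bonds change. On the left-hand side, C5 is two bonds from O6. On the right-hand side, the group belongs to the acid, and the epoxide holds no part of it.

Neither kind of energy has structures of its own: structures and harmonic frequencies are those of B3LYP-D3(BJ)/def2-SVP; neither the level nor the medium changes: each number is a reaction energy at B3LYP-D3(BJ)/def2-SVP in the gas phase; for both members the reaction energy is taken between the separate, relaxed molecules of the two sides, right-hand side less left-hand side; reaction energies are ranked with their signs, the more negative being the lower, and not ranked at 1.0 kcal/mol or less apart; the zero-point-corrected energy of a molecule is its electronic energy together with what its harmonic vibrations hold at absolute zero.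

In electronic energy the trifluoromethyl member shows a reaction energy of -47.7 kcal/mol, the methyl member one of -44.1 kcal/mol; the two differ by 3.6 kcal/mol, with the trifluoromethyl member the lower.

For the reaction energy in the zero-point-corrected energy the calculation returns -46.2 kcal/mol for the trifluoromethyl member and -42.8 kcal/mol for the methyl member, so that the trifluoromethyl member lies 3.4 kcal/mol lower.

The methyl member's reaction energy less the trifluoromethyl member's equals the energy of an exchange on paper, in which the methyl member's reaction runs forwards and the trifluoromethyl member's backwards.

From electronic energy to the zero-point-corrected energy, +1.5 kcal/mol is the shift of the trifluoromethyl member's reaction energy and +1.3 kcal/mol that of the methyl member's; the difference between the two changes by 0.2 kcal/mol, from +3.6 kcal/mol to +3.4 kcal/mol.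

Within the class (756 counted pairs from 492 reactions), the median sizes are 1.5 kcal/mol for the shift of a reaction energy and 0.1 kcal/mol for the change of a difference; in eight pairs out of ten the change stays at 0.2 kcal/mol or less; a lower member can be named in electronic energy in 418 pairs: in the zero-point-corrected energy the same member is lower in 384, the other in none, and the call is too close in 34; the pairs counted for the class include this pair.

For a pair of the class that was not counted, take the difference in the zero-point-corrected energy to be its value in electronic energy: within 0.2 kcal/mol of that value eight times out of ten; of the 418 ranked pairs the ranking survives in 384; one reaction energy alone shifts by 1.5 kcal/mol in the median, at least double the 0.1 kcal/mol of a difference; the counts compare one setting with the other and give no verdict on the harmonic treatment.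

In this pair the difference changes by 0.2 kcal/mol, within the rule's 0.2 kcal/mol; in electronic energy as in the zero-point-corrected energy, the lower reaction energy belongs to the trifluoromethyl member.

How often such an estimate holds was counted on some computed cases of the class; for further cases it may hold less often.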